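In `C[Se@:2](=[O:5])[C:7](C)(CC1OCCO1)[CH3:1]>>C[Se:2][OH:5].C[C:7](CC1OCCO1)=[CH2:1]` one bond has to be made and two have to be broken: H1-O5 forms, H1-C1 breaks and C7-Se2 breaks. The step drawn here, read from left to right, is a selenoxide syn elimination.

Read the left side from selenium outward. Se2 carries a methyl group, a double bond to O5 and a single bond to C7. C7 bears no hydrogen of its own: its other three neighbours are a methyl group, the carbon C1 and a methylene group. C1 is a methyl carbon, and one of its three hydrogens is H1. Counted along the bonds, O5 and H1 are the two ends of a chain of five atoms: O5, Se2, C7, C1, H1.

The methylene group leads to a five-membered ring with two oxygen atoms. Neither oxygen of that ring belongs to the bonds that change.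

The right side holds two molecules. One is `C[Se:2][OH:5]`, in which Se2 still carries its methyl group and O5, and the former H1 stands on O5. The other is `C[C:7](CC1OCCO1)=[CH2:1]`, the alkene with the ring and its methylene link intact. There C1-C7 rises to a double bond, while in the first molecule Se2-O5 drops to a single bond. So H1 moves from C1 to O5, and C7 parts from Se2.

Following the path takes two conventions. The setting, unless another is named: electronic energy, B3LYP-D3(BJ)/def2-SVP, the gas phase, with a barrier measured from the minimum at the reactant end of the path. The bond orders are of Wiberg's kind, in the IAO basis.

How far does H1 stand from O5 near the reactant end of the path? Once 4% of the stretch of the path in which the bonds change lies behind, the electronic energy at B3LYP-D3(BJ)/def2-SVP in the gas phase has come to 4.6 kcal/mol above the minimum at the reactant end of the path; H1-O5 measures 1.97 Å (bond order 0.06), H1-C1 measures 1.11 Å (0.89), C7-Se2 measures 2.23 Å (0.72).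

How high is the top of the path? The calculation finds a barrier of 16.7 kcal/mol above the minimum at the reactant end of the path, in electronic energy at B3LYP-D3(BJ)/def2-SVP in the gas phase. Beside it stands a barrier of 25.1 kcal/mol above the minimum at the reactant end of the path, in electronic energy at ωB97M-V/def2-TZVP//B3LYP-D3(BJ)/def2-SVP in the gas phase.

Where on the path does the transition state lie? The transition state lies at 55% of the stretch of the path in which the bonds change. Early or late is judged here by the bond orders: on average the three forming and breaking bonds have come 47% of their way at the transition state (early under 40%, late over 60%), which makes it central; the place on the way, in per cent of the stretch, is a second measure.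

Does H1 leave C1 as it reaches O5, or do H1-C1 and H1-O5 change one after the other? Along the path H1-C1 and H1-O5 change together. For the two bonds at H1, H1-C1 has made half of its change by 55% of the stretch of the path in which the bonds change, and H1-O5 has made half of its change by 56% of that stretch. At the transition state, H1-C1 and H1-O5 are about equally far along.

And what of C7-Se2? C7-Se2 and H1-C1 are about equally far along at the transition state, and C7-Se2 has made half of its change by 54% of the stretch of the path in which the bonds change.

How do H1-O5, H1-C1 and C7-Se2 stand beyond the transition state? Once 99% of the stretch of the path in which the bonds change lies behind, the electronic energy at B3LYP-D3(BJ)/def2-SVP in the gas phase has come to 1.5 kcal/mol above the minimum at the reactant end of the path; H1-O5 measures 0.99 Å (bond order 0.79), H1-C1 measures 1.90 Å (0.08), C7-Se2 measures 2.89 Å (0.07). From the point at 99% of that stretch the energy has 6.0 kcal/mol yet to fall to the minimum at the product end of the path. The step has a reaction energy that comes to -4.5 kcal/mol between the minima at the two ends of the path, in electronic energy at B3LYP-D3(BJ)/def2-SVP in the gas phase.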